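What barrier does this step have in two kinds of calculation on one set of geometries, and what does that say for a next step of its kind? In the reactant `C/[CH:6]=[CH:1]/O[C:7](=O)[NH2:3]` a methyl group sits on C6, an oxygen sits on C1, and C7 carries the amino nitrogen N3; the product is `C[CH:6]([CH:1]1O[C:7]1=O)[NH2:3]`. A carbon-carbon bond forms, a carbon-nitrogen bond forms, a carbon-nitrogen bond breaks and a carbon-carbon double bond becomes a single bond: this pattern the step shares with the other members of its class, steps that start from one molecule, all from two public data sets, all recomputed alike. The class takes in which changing bonds share an atom and leaves out all else in a structure; in size the members go up to 10 non-hydrogen atoms. The reactant is an open chain, the carbamate of an enol. C6 and C1 are the two ends of its carbon-carbon double bond, and each bears one hydrogen. The oxygen on C1 is the single-bonded oxygen of the carbamate group and links C1 to C7. C7 is the carbonyl carbon of that group, and N3 is an amino nitrogen with two hydrogens. Four bonds change between these atoms. C7-N3 breaks, C7-C1 forms, N3-C6 forms, and C1-C6 drops to a single bond. New in the product is a lactone ring of three atoms: C1, the oxygen and C7. C1 now bears that ring, one hydrogen and C6, while C6 now bears the amino group, the methyl group and one hydrogen. Geometries from B3LYP-D3(BJ)/def2-SVP; on them electronic energies in the gas phase, barriers from the minimum at the reactant end of the path. -1.5 kcal/mol: by so much this step's barrier moves from B3LYP/def2-SVP, 87.4 kcal/mol, to B3LYP-D3(BJ)/def2-SVP, 85.9 kcal/mol. Its class, 182 steps computed alike, has a median of -0.7 kcal/mol for that change, with eight of ten from -1.8 kcal/mol to +0.2 kcal/mol: this step lies inside that span. A median move of -0.7 kcal/mol is less than the scatter around it: the allowance counts for more than the median; take the barrier at B3LYP/def2-SVP of a next step computed alike and add the median of its class; the barrier at B3LYP-D3(BJ)/def2-SVP should lie within 1.1 kcal/mol of that: it held in eight of ten or more of these steps. Left as it stands, this step's 87.4 kcal/mol at B3LYP/def2-SVP lies 1.5 kcal/mol from its barrier at B3LYP-D3(BJ)/def2-SVP; with the median added the sum reads 86.7 kcal/mol and misses by 0.8 kcal/mol: within the allowance. The 182 steps counted include this step.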